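The ring in which the bonds change has five reacting atoms at the saddle point, in this reaction as drawn: `CC(=O)[C:3]#[N+:6][O-:8].c1coc([C:1]#[N:7])n1>>CC(=O)[c:3]1[n:6][o:8][c:1](-c2ncco2)[n:7]1`. As drawn, from left to right, this step is a 1,3-dipolar cycloaddition of a nitrile oxide to a nitrile.

One molecule is `CC(=O)[C:3]#[N+:6][O-:8]`. Its three atoms C3, N6 and O8 stand in an unbranched row, with a triple bond from C3 to N6 and a single bond from N6 to O8. N6 carries the formal positive charge and O8 the formal negative charge. C3 has no hydrogen and bears an acetyl group, a carbonyl carbon with a methyl group on it.

The other molecule is `c1coc([C:1]#[N:7])n1`, a cyano group on an oxazole ring. C1 is triple-bonded to N7, and C1 is attached to the ring carbon that stands between the ring oxygen and the ring nitrogen. The two remaining ring carbons each carry one hydrogen.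

Two bonds form: C3-N7 and O8-C1. The drawing pairs the carbon end of the nitrile oxide with the cyano nitrogen, and its oxygen end with the cyano carbon. C3-N6 drops from a triple to a double bond. N7-C1 drops from a triple to a double bond. N6-O8 is drawn as a single bond on both sides. No bond of the acetyl group or of the oxazole ring changes.

The product, `CC(=O)[c:3]1[n:6][o:8][c:1](-c2ncco2)[n:7]1`, is neutral at every atom and has a new ring in the order C3, N6, O8, C1, N7. In this ring, C3 bears the acetyl group and C1 bears the oxazole ring, while N6, O8 and N7 bear no substituent.

Counted from the separated molecules; in this class two molecules meet at the saddle point; all at B3LYP-D3(BJ)/def2-SVP in the gas phase, the geometries and harmonic frequencies too. The energy that vibrations keep at absolute zero, the zero-point energy, differs between starting point and saddle point: that difference is added. 9.0 kcal/mol in electronic energy, 9.5 kcal/mol with zero-point energy: a correction of +0.5 kcal/mol. Over 56 counted reactions of the class: a median of +0.7 kcal/mol, +0.4 kcal/mol to +1.2 kcal/mol for four in five. For a further reaction of the class: its electronic barrier plus 0.7 kcal/mol, margin 0.5 kcal/mol: enough in at least four of five counted reactions. Here: 9.0 kcal/mol plus 0.7 kcal/mol makes 9.7 kcal/mol, against 9.5 kcal/mol computed: 0.2 kcal/mol apart, inside the margin.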